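When people quote the barrier for this rearrangement, which number do they mean?

Start with the ring of six reacting atoms in `C/[CH:9]=[CH:5]/[CH2:1][O:4]/[CH:3]=[CH:7]\c1ccc([N+](=O)[O-])cc1>>C[C@H:9]([CH:5]=[CH2:1])[C@@H:7](c1ccc([N+](=O)[O-])cc1)[CH:3]=[O:4]`: C9, C5, C1, O4, C3 and C7, read round from one end to the other. On the left, C9 and C5 share a double bond, C1 carries the oxygen O4, and O4 is joined to C3, which shares a double bond with C7, the carbon bearing the ring with the nitro group. On the right, C7-C9 is a new bond and O4-C1 is lost. C3-O4 rises to a double bond, and so does C1-C5, while C7-C3 and C5-C9 each drop to a single bond. C3 ends as an aldehyde carbon and C1 as a methylene end. The step drawn here, read from left to right, is a Claisen-type [3,3]-sigmatropic rearrangement of an allyl vinyl or allyl aryl ether, sulfide or amine. At the saddle point, these six atoms form a chair.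

That gives us one saddle point and three questions. How high does it stand? How far does that height move with the method used for the energy? How far does it move with a surrounding medium?

Let us fix our terms: the level is ωB97M-V/def2-TZVP//B3LYP-D3(BJ)/def2-SVP in the gas phase, the energies are given in electronic energy and a barrier is counted from the reactant at its lowest located minimum, unless something else is named. On that footing, the step has a barrier of 30.5 kcal/mol above the reactant at its lowest located minimum, in electronic energy at ωB97M-V/def2-TZVP//B3LYP-D3(BJ)/def2-SVP in the gas phase.

Now hold the geometries still and change the method for the energy alone. Keeping the structures of the saddle point and of the minima on both sides as B3LYP-D3(BJ)/def2-SVP gave them, the barrier in electronic energy above the reactant at its lowest located minimum in the gas phase is 24.1 kcal/mol at B3LYP-D3(BJ)/def2-SVP, 31.5 kcal/mol at M06-2X/6-31G(d), 28.0 kcal/mol at PBE0-D3(BJ)/def2-SVP and 30.5 kcal/mol at ωB97M-V/def2-TZVP. Two of these values can also be read as shifts from the level that supplied the geometries. Set against B3LYP-D3(BJ)/def2-SVP, M06-2X/6-31G(d)//B3LYP-D3(BJ)/def2-SVP raises the barrier, counted from the reactant at its lowest located minimum, by 7.4 kcal/mol; both barriers are in electronic energy in the gas phase. Set against B3LYP-D3(BJ)/def2-SVP, PBE0-D3(BJ)/def2-SVP//B3LYP-D3(BJ)/def2-SVP raises the barrier, counted from the reactant at its lowest located minimum, by 3.9 kcal/mol; both barriers are in electronic energy in the gas phase.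

Last comes the medium, with four continuum treatments to go through. To begin with, going from the gas phase to a conductor-like polarizable continuum model of acetonitrile at B3LYP-D3(BJ)/def2-SVP, in electronic energy, lowers the barrier, counted from the reactant at its lowest located minimum, by 1.1 kcal/mol. With the second treatment, going from the gas phase to the SMD (solvation model based on density) continuum model of acetonitrile at B3LYP-D3(BJ)/def2-SVP, in electronic energy, moves the barrier, counted from the reactant at its lowest located minimum, by 0.3 kcal/mol: the two values count as about the same. Turning to the other solvent, going from the gas phase to a conductor-like polarizable continuum model of toluene at B3LYP-D3(BJ)/def2-SVP, in electronic energy, moves the barrier, counted from the reactant at its lowest located minimum, by 0.5 kcal/mol: the two values count as about the same. With its second treatment, going from the gas phase to the SMD (solvation model based on density) continuum model of toluene at B3LYP-D3(BJ)/def2-SVP, in electronic energy, moves the barrier, counted from the reactant at its lowest located minimum, by 0.4 kcal/mol: the two values count as about the same.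

Where does the step lead? The step ends with a reaction energy that comes to -11.2 kcal/mol between the minima at the two ends of the path, in electronic energy at ωB97M-V/def2-TZVP//B3LYP-D3(BJ)/def2-SVP in the gas phase. The calculation also finds a reaction energy that comes to -7.5 kcal/mol between the minima at the two ends of the path, in electronic energy at B3LYP-D3(BJ)/def2-SVP in the gas phase.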